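Start with what the drawings allow, and claim nothing beyond them. The two dienes, `[CH2:2]=[CH:5][C:9](=[CH2:8])C#N` and `[CH2:2]=[CH:5][C:9](=[CH2:8])C`, share the same four-carbon chain, C8, C9, C5 and C2, and both meet the same partner, `[CH2:1]=[CH:7]C(=O)C(F)(F)F`. In that partner, C7 carries the trifluoroacetyl group and C1 is a bare methylene end. The one change is the group on C9: a cyano group in one member, a methyl group in the other.

What must happen can also be read off. Two bonds form, C2-C7 and C8-C1, and a ring of six closes. C5-C9 rises to a double bond, while C2-C5, C9-C8 and C7-C1 each drop to a single bond. C9 takes part in neither new bond. It is joined directly to C8, one end of C8-C1, so the varied group stands next to an atom that gains a bond.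

That leaves several things unknown. Does the change on C9 touch the barrier at all, and in which direction? What happens at the new bond next to it, and at the one across the ring?

Every energy needs its terms stated: the level is ωB97M-V/def2-TZVP//B3LYP-D3(BJ)/def2-SVP in the gas phase and the energies are given in electronic energy, unless something else is named; a barrier is counted from the separated molecules. The barrier comes next, and in the calculation from the methyl member to the cyano member the barrier in electronic energy above the separated molecules at ωB97M-V/def2-TZVP//B3LYP-D3(BJ)/def2-SVP in the gas phase goes up by 2.2 kcal/mol, from 11.1 kcal/mol to 13.3 kcal/mol.

A difference in barrier says nothing yet about the transition states, so they have to be inspected. C8 is the atom bonded to C9, and C8-C1 is the bond to ask about now. How long is it in each member, measured against C2-C7 at the other end of the diene? In the optimised structures, C2-C7 at the transition state of the cyano member, 2.70 Å, is longer than C8-C1, 2.04 Å. For the other member, C2-C7 at the transition state of the methyl member, 2.73 Å, is longer than C8-C1, 2.05 Å.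

Distances alone leave open how far each bond has actually come, and a measure of that has to be defined: the bond orders are of Wiberg's kind, in the IAO basis, at B3LYP-D3(BJ)/def2-SVP. Which of the two new bonds has come further in each member? The calculation has it that C8-C1 is further along than C2-C7 at the transition state of the cyano member, and at the transition state of the methyl member, C8-C1 is further along than C2-C7.

Where on the path do these structures stand? Here the transition state is early in both members. And how do the two members compare across the measures of bond change? On that, the two members are about the same in the C2-C7 distance, the C8-C1 distance, the mean share of their change in bond order that the two forming bonds have made and the synchronicity, all at the transition state.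

Where does the step end? For the two products, the reaction energy in electronic energy between the separate, relaxed molecules of the two sides at ωB97M-V/def2-TZVP//B3LYP-D3(BJ)/def2-SVP in the gas phase for the methyl member, -47.3 kcal/mol, and that for the cyano member, -48.2 kcal/mol, are about the same.

One doubt remains: does the gap between the barriers depend on the method behind the energies? The barrier in electronic energy above the separated molecules at B3LYP-D3(BJ)/def2-SVP in the gas phase for the cyano member, 5.0 kcal/mol, is higher than that for the methyl member, 3.3 kcal/mol.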